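Start with what the drawing shows: `CO[c:5]1[cH:6][cH:1]o[cH:8]1.CN(C)C(=O)C[CH:2]=[O:9]>>CO[C:5]1=[CH:6][C@@H:1]2O[C@H:8]1[C@H:2](CC(=O)N(C)C)[O:9]2`. In `CO[c:5]1[cH:6][cH:1]o[cH:8]1` the methoxy group stands on C5, and C5 is bonded to C8. C8 and C1 each carry one hydrogen, and both are joined to the ring oxygen. In `CN(C)C(=O)C[CH:2]=[O:9]` the aldehyde carbon C2 carries a hydrogen and a methylene group, and that methylene group leads on to the dimethylamide group. O9 is the aldehyde oxygen.

The step drawn here, read from left to right, is a hetero-Diels-Alder reaction of a diene with a heterodienophile.

Two bonds form, C8-C2 and C1-O9. C2-O9 drops to a single bond, and C5-C6 rises to a double bond. At the transition state the reacting atoms form a ring of six atoms, and the shape is endo.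

How high should the climb be? The forecaster reasoned that the aldehyde would be a reluctant partner. It reasoned that the ring would have to give up its special stabilization. The methoxy group was expected to ease this somewhat. For the balance of the whole step, the forecaster argued that two new sigma bonds would be set against the lost carbonyl pi bond and the lost ring stabilization. It expected the step to release energy on balance. The enol ether of the product was thought to recover a little.

What does a number for this climb refer to? The setting, unless another is named: electronic energy, ωB97M-V/def2-TZVP//B3LYP-D3(BJ)/def2-SVP, the gas phase, with a barrier measured from the separated molecules. The calculation gives a barrier that comes to 17.2 kcal/mol above the separated molecules, in electronic energy at ωB97M-V/def2-TZVP//B3LYP-D3(BJ)/def2-SVP in the gas phase. The blind forecast of 27.0 kcal/mol for the barrier in electronic energy above the separated molecules at ωB97M-V/def2-TZVP//B3LYP-D3(BJ)/def2-SVP in the gas phase came out 9.8 kcal/mol too high.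

Is that the only sensible place to start counting? The reactant end of the path is a minimum of its own, the complex of the two partners. Counted from there, the same saddle point has a barrier that comes to 24.9 kcal/mol above the complex of the two partners, in electronic energy at ωB97M-V/def2-TZVP//B3LYP-D3(BJ)/def2-SVP in the gas phase. The distance between the two zeros can also be asked of the method that built the geometries.

Counted from the complex of the two partners the barrier in electronic energy at B3LYP-D3(BJ)/def2-SVP in the gas phase is 9.9 kcal/mol higher than counted from the separated molecules. One caution: in a basis of this size each partner borrows the other's basis functions once the two are close, which lowers the complex and the transition state by a few kcal/mol against the separated molecules (basis-set superposition).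

Now keep the structures and change the method. With the saddle point and the minima on both sides kept as optimised at B3LYP-D3(BJ)/def2-SVP, the barrier in electronic energy above the separated molecules in the gas phase comes to 15.2 kcal/mol at B3LYP-D3(BJ)/def2-SVP, 13.9 kcal/mol at B3LYP-D3(BJ)/6-31G(d), 17.2 kcal/mol at M06-2X/6-311+G(d,p), 18.1 kcal/mol at ωB97X-D/6-311+G(d,p) and 17.2 kcal/mol at ωB97M-V/def2-TZVP. What does each change do, step by step, against the starting method? Going from B3LYP-D3(BJ)/def2-SVP to B3LYP-D3(BJ)/6-31G(d)//B3LYP-D3(BJ)/def2-SVP, in electronic energy in the gas phase, lowers the barrier, counted from the separated molecules, by 1.3 kcal/mol. Next, going from B3LYP-D3(BJ)/def2-SVP to M06-2X/6-311+G(d,p)//B3LYP-D3(BJ)/def2-SVP, in electronic energy in the gas phase, raises the barrier, counted from the separated molecules, by 2.0 kcal/mol. Then, going from B3LYP-D3(BJ)/def2-SVP to ωB97X-D/6-311+G(d,p)//B3LYP-D3(BJ)/def2-SVP, in electronic energy in the gas phase, raises the barrier, counted from the separated molecules, by 2.9 kcal/mol.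

Where does the step lead? The path has a reaction energy of 2.4 kcal/mol between the minima at the two ends of the path, in electronic energy at ωB97M-V/def2-TZVP//B3LYP-D3(BJ)/def2-SVP in the gas phase. The geometry's own method gives a reaction energy of 8.5 kcal/mol between the minima at the two ends of the path, in electronic energy at B3LYP-D3(BJ)/def2-SVP in the gas phase. The free molecules show a reaction energy of -5.3 kcal/mol between the separate, relaxed molecules of the two sides, in electronic energy at ωB97M-V/def2-TZVP//B3LYP-D3(BJ)/def2-SVP in the gas phase. The blind forecast of -10.0 kcal/mol for the reaction energy in electronic energy between the separate, relaxed molecules of the two sides at ωB97M-V/def2-TZVP//B3LYP-D3(BJ)/def2-SVP in the gas phase came out 4.7 kcal/mol too low.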